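Consider the rearrangement `O=[c:5]1[n:9][cH:7][nH]c[cH:4]1>>O=[C:5]=[N:9][C@H:7]1NC=[CH:4]1`, in which a six-membered ring gives way to a four-membered ring that carries an isocyanate group. How high is the barrier, and is the transition state early or late? Energies are given in electronic energy at B97-D3/def2-mSVP in the gas phase, unless something else is named, and a barrier is counted from the reactant as the data set optimised it. The energies at B97-D3/def2-mSVP are those of the data set of Grambow, Pattanaik and Green; the set checked that the motion of the imaginary mode fits the bonds that change and reports no path followed down from the saddle point; bond orders, charges and any energy named at B3LYP-D3(BJ)/def2-SVP are ours, on the data set's geometries.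

The solution begins with the drawn structures. In the reactant `O=[c:5]1[cH:4]c[nH][cH:7][n:9]1`, the carbonyl carbon C5 is bonded within the ring to C4 on one side and to N9 on the other, and N9 is in turn bonded to C7. In the product `O=[C:5]=[N:9][C@@H:7]1[CH:4]=CN1`, C5 has left the ring and keeps only its oxygen and N9, while C7 holds a bond to C4. Two bonds therefore change as drawn: C4-C7 forms and C5-C4 breaks. The four atoms C4, C5, N9 and C7 make up the reacting ring, so C4 exchanges one carbon neighbour for another across N9.

What do the two distances look like at the saddle point? For reference, the calculation gives C5-C4 measuring 1.47 Å in the reactant as the data set optimised it and C4-C7 measuring 1.53 Å in the product as the data set optimised it. The saddle point itself shows lengths of 1.93 Å for C4-C7 and 1.65 Å for C5-C4 at the transition state.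

How far has each bond come in terms of bond order? Here bond orders are Wiberg bond orders in the IAO basis and charges are IAO charges, at B3LYP-D3(BJ)/def2-SVP on the data set's geometries. On the share of change of each, C4-C7 has made 47% of its change in bond order at the transition state, and C5-C4 has made 29% of its change in bond order. The comparison of the two follows directly: at the transition state, C5-C4 is less advanced than C4-C7. The evenness of the change is expressed by a synchronicity of 0.77 at the transition state.

What of the two bonds to N9 that close the reacting ring? The calculation gives C7-N9 with a bond order of 1.26 at the transition state and C5-N9 with a bond order of 1.30.

Where, then, does the saddle point stand between the two sides? The calculation finds that on average the two forming and breaking bonds stand at 38% of their change in bond order, and the transition state is early. The stationary point has a single imaginary frequency of 662i cm-1.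

How high is the climb? The calculation gives a barrier of 85.5 kcal/mol in electronic energy at B97-D3/def2-mSVP in the gas phase (above the reactant as the data set optimised it). What does the product side cost? The two sides are separated by a reaction energy of 41.1 kcal/mol in electronic energy at B97-D3/def2-mSVP in the gas phase (between the two sides as the data set optimised them). For the back reaction the calculation gives a reverse barrier of 44.4 kcal/mol in electronic energy at B97-D3/def2-mSVP in the gas phase (above the product as the data set optimised it).

In short: a barrier of 85.5 kcal/mol in electronic energy at B97-D3/def2-mSVP in the gas phase (above the reactant as the data set optimised it); an early transition state.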